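`c1ccc(OC[CH2:6][N+:8]#[C-:4])cc1>>c1ccc(OC[CH2:6][C:4]#[N:8])cc1`

`C1CCC(C[CH2:6][N+:8]#[C-:4])C1>>C1CCC(C[CH2:6][C:4]#[N:8])C1`

As drawn, from left to right, either reaction is a rearrangement of an isocyanide to a nitrile.

Both reactions share one core: an unlabelled methylene joined to the methylene C6, and C6 carrying the isocyano group. In that group N8 sits on C6, and C4 is the terminal carbon, bound to N8 alone. As drawn, N8 has a formal positive charge and C4 a formal negative one. The bond changes are the same in the phenoxy member and the cyclopentyl member: C6-C4 forms and C6-N8 breaks. C4 and N8 stay bound to each other, and the unit ends up attached to C6 through C4.

The one difference is the group on the unlabelled methylene. In the phenoxy member it is a phenyl ring bound through an oxygen atom, and that oxygen is attached to the methylene. In the cyclopentyl member it is a saturated ring of five carbons, attached through one of its ring carbons. Either group sits on the carbon next to C6, an atom that neither gains nor loses a bond. Each product is a nitrile that keeps its group in that place, with a chain of three carbons ending at C4 and N8 as the terminal atom, and no formal charges.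

The numbers compared are electronic energies at B3LYP-D3(BJ)/def2-SVP; both members' barriers are counted from the reactant at its lowest located minimum; each structure is the one optimised in the gas phase, and the solvent model is laid on it by a single point; no lower barrier is named where the two lie within 1.0 kcal/mol.

The phenoxy member's barrier stands at 43.9 kcal/mol and the cyclopentyl member's at 43.1 kcal/mol in the gas phase; with 0.8 kcal/mol between the two, the barriers are too close to call.

In a conductor-like polarizable continuum model of acetonitrile the barrier is 44.9 kcal/mol for the phenoxy member and 43.6 kcal/mol for the cyclopentyl member, a gap of 1.3 kcal/mol with the cyclopentyl member as the lower.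

Going from the gas phase to the conductor-like model of acetonitrile, the barrier of the phenoxy member moves by +1.0 kcal/mol, that of the cyclopentyl member by +0.5 kcal/mol; the gap, the cyclopentyl member's barrier less the phenoxy member's, goes from -0.8 kcal/mol to -1.3 kcal/mol: a move of 0.5 kcal/mol.

Across 134 counted pairs of 132 reactions in this class, the same change of medium moves a barrier by 0.5 kcal/mol in the median and a pair's gap by 0.2 kcal/mol, sizes without sign; eight of ten gaps move by 0.4 kcal/mol or less; of the 17 pairs whose gap is called in the gas phase, the order is kept in the conductor-like model of acetonitrile by 9, turned round by none and too close to call for 8; the count holds this pair too.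

Should a further pair of this class come up, the gap in the conductor-like model of acetonitrile is usually found within 0.4 kcal/mol of the gap in the gas phase; the barriers themselves move at least twice as far: 0.5 kcal/mol in the median against 0.2 kcal/mol; the 0.4 kcal/mol comes from the spread of the gaps' moves and holds nothing of the error of the continuum model.

This pair's gap moves by 0.5 kcal/mol, beyond the 0.4 kcal/mol that eight of ten keep; and an order that cannot be called in the gas phase is called in the conductor-like model of acetonitrile: the lower barrier is the cyclopentyl member's.

How often such an estimate holds was counted on some computed cases of the class; for further cases it may hold less often.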